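Bonds to make and break in `CC/[CH:3]=[C:1](\Cl)[C:4](=[OH+])[CH:8]=[CH2:6]>>CC[C@@H:3]1[CH2:6][CH+:8][C:4](O)=[C:1]1Cl`: C6-C3 is the one new bond, and nothing is drawn as breaking outright. C6-C8, C1-C3 and the bond from C4 to oxygen, all drawn double on the left, drop to single bonds, while C1-C4 rises from single to double. C8-C4 is drawn single on both sides, so I'll leave that one to the calculation. As drawn, from left to right, this step is a Nazarov cyclisation.

Now, what sits on these atoms. C3, one end of the new bond, carries the ethyl group and a hydrogen. C6, the other end, is a methylene end. C1 holds the chlorine, and C4 holds the protonated oxygen. The product has a five-membered ring.

Open questions for later me: how close are the two ends at the saddle point? How far has the new bond come there, and what do the bonds next to it look like? Does either end give up electrons? How high is the climb, and where does the step end?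

Take the distance. The two ends stand at a C6-C3 distance of 2.16 Å at the transition state, against a C6-C3 distance of 1.54 Å at the product end of the path. For everything on bond change and charge, the charges are IAO charges and the bond orders are of Wiberg's kind, in the IAO basis, at B3LYP-D3(BJ)/def2-SVP. The saddle point has C6-C3 with a bond order of 0.40 at the transition state, and C6-C3 stands at 38% of its change in bond order. The transition state is early. Along the chain next to it, the optimised structure has C6-C8 with a bond order of 1.43 at the transition state, C1-C3 with a bond order of 1.34 and C8-C4 with a bond order of 1.34.

On the electrons, the methylene end shows a charge of -0.16 e on C6 at the reactant end of the path and a charge of -0.18 e on C6 at the transition state. The ethyl-bearing end shows a charge of 0.01 e on C3 at the reactant end of the path and a charge of -0.03 e on C3 at the transition state.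

What about the shape of the path? The path runs in one stage. Energies next: what follows is electronic energy at PBE0-D3(BJ)/def2-SVP on geometries from B3LYP-D3(BJ)/def2-SVP in the gas phase wherever nothing else is named, with each barrier counted from the minimum at the reactant end of the path. The climb to the saddle point comes out as a 12.0 kcal/mol barrier in electronic energy above the minimum at the reactant end of the path at PBE0-D3(BJ)/def2-SVP//B3LYP-D3(BJ)/def2-SVP in the gas phase. The step then ends at a reaction energy of -14.9 kcal/mol in electronic energy between the minima at the two ends of the path at PBE0-D3(BJ)/def2-SVP//B3LYP-D3(BJ)/def2-SVP in the gas phase.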